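The forecaster could see the structures and the bonds that change, and it saw no number of the calculation.

The step as drawn is `c1cnc2c([c:5]([O-:1])[nH]c2c1)C#N.c1(ccc(cc1)[CH2:4][Br:3])F>>[CH2:4](c1ccc(cc1)F)[O:1][c:5]1c(c2ncccc2[nH]1)C#N.[Br-:3]`. In the substrate, O1 carries the negative charge and is bonded to C5, whose ring neighbours are a nitrogen bearing hydrogen and a carbon bearing the cyano group. In the fluorobenzyl bromide, C4 is a methylene carbon between the fluorinated ring and Br3. O1-C4 forms and C4-Br3 breaks. The change drawn is a substitution of halide by an aryloxide.

What should such a step cost, and how stretched should its bonds be? The forecaster reasoned that the charge on O1 would be spread through C5 and into the fused rings. That should make the oxygen a weak, stabilized nucleophile. Such a nucleophile was expected to raise the barrier and to stretch the carbon-bromine bond further at the transition state. The forecaster argued that other factors would pull the opposite way. The benzylic carbon should be a very good electrophile, and bromide should be a good leaving group. The forecaster also reasoned that bare anions would meet small barriers. The forecaster concluded with a single figure for the barrier and with one length each for O1-C4 and C4-Br3 at the saddle point.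

Now to the calculation itself. The neural network potential OrbMol v2 yielded the geometries and energies. For this step, numbers mean gas-phase free energy (Grimme's treatment of low modes, 1 atm and 298 K), counted from the complex of the two partners, save where noted.

How high does the barrier lie, then? The step comes out with a 21.8 kcal/mol barrier. The blind guess of 13.0 kcal/mol for the barrier was 8.8 kcal/mol too low. The path was traced from one starting conformer.

Which way does charge move between the two partners at the saddle point? GFN2-xTB supplied the Wiberg bond orders and the charges. In the calculation, the substrate has given up charge at the saddle point, and the fluorobenzyl bromide has taken up charge at the transition state.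

How far have the bonds changed at that saddle point? The computed structure shows a bond order of 0.39 for O1-C4 in the transition state and a bond order of 0.35 for C4-Br3. The oxygen's tie to its ring appears as a bond order of 1.32 for C5-O1.

What length does the forming bond have? The computed structures give O1-C4 of length 1.44 Å at the product end of the path and O1-C4 at 1.91 Å in the transition state. The guess of 2.00 Å for O1-C4 was 0.09 Å too long.

And the breaking bond? Here the computation yields C4-Br3 at 1.98 Å in the path's first minimum and C4-Br3 at 2.64 Å in the transition state. The forecast of 2.40 Å for C4-Br3 proved 0.24 Å too short. The potential was fitted to ωB97M-V with def2-TZVPD.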